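The forecaster could see the step as drawn, `C1C[N+:1]([O-:9])=[CH:7]C1.C[C:6](C)=[CH:2][N+](=O)[O-]>>C[C:6]1(C)[C@H:7]2CCC[N:1]2[O:9][C@@H:2]1[N+](=O)[O-]`, along with the bonds that change, the level of theory and the medium. It could see no number of the calculation: no length, no bond order, no charge, no orbital energy, no energy of any point on the path. All that it reasoned from lay in the drawing.

As drawn, from left to right, this step is a 1,3-dipolar cycloaddition of a nitrone to an alkene.

Partner A is `[O-:9][N+:1]1=[CH:7]CCC1`, which bears N1, C7 and O9, and partner B is `C[C:6](C)=[CH:2][N+](=O)[O-]`, which bears C2 and C6. In partner A the ring nitrogen N1 carries a formal positive charge, bears O9 with a formal negative charge and is double-bonded to C7. In partner B the nitro group stands on C2, C2 is double-bonded to C6, and C6 bears two methyl groups. C7-C6 and O9-C2 form, so a new ring closes through N1, C7, C6, C2 and O9. The C7-N1 double bond drops to a single bond, and the C6-C2 double bond drops to a single bond.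

From these structures the forecaster reasoned that the nitro group on C2 would polarise the alkene. It concluded that the two new bonds would not form to the same extent at the saddle point. It reasoned that C7-C6 would carry the greater part of the charge reorganisation. The forecaster thought that the two methyl groups on C6 would push the approaching C7 away and keep C7-C6 somewhat long. It judged that the approach of O9 to C2 would be the more open one. It thought that the negative character developing on C2 would be stabilised by the nitro group. The forecaster expected the two forming bonds to be of comparable length, with C7-C6 slightly the longer. The forecaster guessed a value for each. The forecaster argued that building a bond to a carbon with two methyl groups would add to the barrier. The forecaster guessed a free energy of activation on that argument. The forecaster thought that both forming bonds would still be clearly stretched at the saddle point. It expected the two pi systems to be partly pyramidalized by then. It concluded that the transition state should sit centrally on the path, neither clearly early nor late.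

The calculation takes up this step at its exo transition state, where the reacting atoms form a ring of five atoms. The values that now come belong to this one saddle point and this one path. The saddle point has a single imaginary frequency of 455i cm-1, and the path has a single stage.

The lengths of the two forming bonds come up next. For scale, the ring as closed has C7-C6 at 1.56 Å at the product end of the path and O9-C2 at 1.37 Å. The optimised transition state has C7-C6 at 1.98 Å at the transition state. The forecast of 2.22 Å for C7-C6 turned out 0.24 Å too long. For the carbon-oxygen bond the same structure has O9-C2 at 2.15 Å. The forecast of 2.10 Å for O9-C2 turned out 0.05 Å too short, which counts as a hit.

The question of geometry can be closed here, and the discussion turns from distance to bonding. For this a second measure is needed; by bond order is meant the Wiberg bond order in the IAO basis, by charge the IAO charge, at B3LYP-D3(BJ)/def2-SVP. Set against the two ends of the path, these orders locate each bond on its way. The saddle point carries C7-C6 with a bond order of 0.52 at the transition state and O9-C2 with a bond order of 0.33. C7-C6 stands at 54% of its change in bond order, and O9-C2 stands at 31% of its change in bond order. The two forming bonds have made 42% of their change in bond order on average. The blind forecast that the transition state would be central holds: the transition state is central.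

Where the saddle point lies on the path is one matter, and the sequence of the two bonds is another. Along the path O9-C2 lags behind C7-C6. Of the stretching of the two forming bonds in the imaginary mode, C7-C6 makes up 85%.

The bonds inside the two partners have moved as well. The optimised structure has C7-N1 with a bond order of 1.23 at the transition state, C6-C2 with a bond order of 1.32 and O9-N1 with a bond order of 1.29.

A further question concerns the electrons that pass between the two molecules. For the separate partners, the gap from the HOMO of partner B to the LUMO of partner A at B3LYP-D3(BJ)/def2-SVP, 7.3 eV, is larger than the gap from the HOMO of partner A to the LUMO of partner B at B3LYP-D3(BJ)/def2-SVP, 3.5 eV. In the calculation, partner A has given up 0.11 e of charge at the transition state, and partner B has taken up 0.11 e of charge at the transition state.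

That leaves the energy of the step, the remaining quantity on which a figure was staked. For all of it, energies are given in free energy (low modes after Grimme, 1 atm) at PBE0-D3(BJ)/def2-TZVP//B3LYP-D3(BJ)/def2-SVP in the gas phase and a barrier is counted from the complex of the two partners, unless something else is named. The path as a whole carries a reaction energy of -15.4 kcal/mol between the minima at the two ends of the path, in free energy (low modes after Grimme, 1 atm) at PBE0-D3(BJ)/def2-TZVP//B3LYP-D3(BJ)/def2-SVP in the gas phase. The climb to the saddle point comes out as a barrier of 19.6 kcal/mol above the complex of the two partners, in free energy (low modes after Grimme, 1 atm) at PBE0-D3(BJ)/def2-TZVP//B3LYP-D3(BJ)/def2-SVP in the gas phase. The blind forecast of 23.0 kcal/mol for the barrier in free energy (low modes after Grimme, 1 atm) above the complex of the two partners at PBE0-D3(BJ)/def2-TZVP//B3LYP-D3(BJ)/def2-SVP in the gas phase turned out 3.4 kcal/mol too high.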